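Two molecules stand at the start of both paths: `C/[N+:2]([O-:1])=[CH:5]/c1ccccc1F` and `C[C:7]#[C:9]C(F)(F)F`. In the first, N2 carries a methyl group and O1, and a double bond joins N2 to C5, which bears a hydrogen and a fluorophenyl ring. N2 has a formal positive charge and O1 a formal negative one. In the second, a triple bond joins C7 and C9; C7 bears a methyl group and C9 a trifluoromethyl group. What differs between the paths is which end of that triple bond meets which end of the first molecule.

Path 1 is drawn as `C/[N+:2]([O-:1])=[CH:5]/c1ccccc1F.C[C:7]#[C:9]C(F)(F)F>>C[N:2]1[O:1][C:9](C(F)(F)F)=[C:7](C)[C@H:5]1c1ccccc1F`. Here C5-C7 and O1-C9 form. Path 2 is drawn as `C/[N+:2]([O-:1])=[CH:5]/c1ccccc1F.C[C:7]#[C:9]C(F)(F)F>>C[N:2]1[O:1][C:7](C)=[C:9](C(F)(F)F)[C@@H:5]1c1ccccc1F`. Here C5-C9 and O1-C7 form. Either way the product holds a ring of five atoms: O1, N2, C5 and the two carbons of the former triple bond. On path 1 the carbon bearing the trifluoromethyl group ends up bonded to O1; on path 2 that carbon ends up bonded to C5. In both products, C5-N2 drops to a single bond, and C7-C9 is drawn as a double bond.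

The drawings settle which bonds must change; they give no distance and no energy. Three things have to be known before anything can be said about this fork. How far have the new bonds come at each transition state? Which pairing has the lower barrier, and by how much? And what differs between the two transition states, atom by atom?

Geometry comes first. At the transition state of each path the reacting atoms form a ring of five atoms. The optimised structure on path 1 has lengths of 2.22 Å for C5-C7 and 2.01 Å for O1-C9 at the transition state of path 1. On path 2 the calculation finds lengths of 2.23 Å for C5-C9 and 2.05 Å for O1-C7 at the transition state of path 2. A distance alone gives no position along a path, and any statement on progress or charge needs its terms fixed: bond orders are Wiberg bond orders in the IAO basis and charges are IAO charges, at B3LYP-D3(BJ)/def2-SVP. Where do these structures stand between the two ends of each path? The transition state is early in both paths. And how do the two new bonds of path 2 stand against each other? O1-C7 and C5-C9 are about equally far along at the transition state of path 2.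

Geometry gives no height, and a height needs a stated footing. Unless something else is named, an energy here is an electronic energy at ωB97M-V/def2-TZVP on geometries from B3LYP-D3(BJ)/def2-SVP in the gas phase and a barrier is counted from the separated molecules. What does each barrier come to? Going from path 2 to path 1 raises the barrier in electronic energy above the separated molecules at ωB97M-V/def2-TZVP//B3LYP-D3(BJ)/def2-SVP in the gas phase by 3.0 kcal/mol, from 10.1 kcal/mol to 13.1 kcal/mol. With those two heights in place, path 2 is favoured over path 1, of the paths computed. The two products differ as well, and a sceptic asks for that number too. The reaction energy in electronic energy between the separate, relaxed molecules of the two sides at ωB97M-V/def2-TZVP//B3LYP-D3(BJ)/def2-SVP in the gas phase on path 1, -47.1 kcal/mol, is higher than that on path 2, -53.2 kcal/mol.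

The gap between the barriers calls for a look at the transition states themselves. C5 takes a new bond on each path. How does its charge compare? The charge on C5 at the transition state of path 2, -0.02 e, and that at the transition state of path 1, -0.04 e, are about the same. O1 also takes a new bond on each path. And its charge? The charge on O1 at the transition state of path 2, -0.43 e, is more negative than that at the transition state of path 1, -0.40 e. The two carbons of the former triple bond come next, and here the pairing differs between the paths. On path 1 the transition state has C7 with a charge of -0.04 e at the transition state of path 1 and C9 with a charge of -0.07 e. On path 2 it has C9 with a charge of -0.20 e at the transition state of path 2 and C7 with a charge of 0.09 e.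

One question remains: what do the same two transition states give at the level used for their geometries? The barrier in electronic energy above the separated molecules at B3LYP-D3(BJ)/def2-SVP in the gas phase on path 2, 5.8 kcal/mol, is lower than that on path 1, 9.0 kcal/mol.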